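`O=[C:5]1[O:10][C@@H:6]2[CH:2]=[CH:3][C@@:9]1(Cl)[CH:1]=[C:11]2c1cccs1`

What do the structures show before anything moves? C9 carries the chlorine and is bonded to the carbonyl carbon C5. O10 joins C5 to C6, a carbon with one hydrogen, and C6 is bonded to C11, which carries the thienyl ring. The step as drawn is `O=[C:5]1[O:10][C@@H:6]2[CH:2]=[CH:3][C@@:9]1(Cl)[CH:1]=[C:11]2c1cccs1>>O=[C:5]=[O:10].Cl[c:9]1[cH:3][cH:2][cH:6][c:11](-c2cccs2)[cH:1]1`. As drawn, from left to right, this step is a retro-Diels-Alder loss of carbon dioxide from the bicyclic adduct of a 2-pyrone and an alkyne. Two bonds break, C9-C5 and C6-O10, and the six carbons C1, C2, C3, C6, C9 and C11 end up in one benzene ring, with C5 and O10 leaving as carbon dioxide.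

From these structures the forecaster reasoned that a bicyclic skeleton giving way to a benzene ring and a very stable small molecule should release a great deal of energy. It expected the lost lactone to take back part of that gain. The forecaster judged the C6-O10 bond relatively weak and expected the thienyl group on C11 to ease the barrier. A saddle point already partly on the way to the benzene ring should also come cheaper.

What has to be fixed before a height means anything? The kind of energy and its zero. Unless something else is named, an energy here is an electronic energy at ωB97M-V/def2-TZVP on geometries from B3LYP-D3(BJ)/def2-SVP in the gas phase, and a barrier is counted from the reactant at its lowest located minimum. The calculation then gives a 19.9 kcal/mol barrier in electronic energy above the reactant at its lowest located minimum at ωB97M-V/def2-TZVP//B3LYP-D3(BJ)/def2-SVP in the gas phase. The blind forecast of 26.0 kcal/mol for the barrier in electronic energy above the reactant at its lowest located minimum at ωB97M-V/def2-TZVP//B3LYP-D3(BJ)/def2-SVP in the gas phase was 6.1 kcal/mol too high.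

From where else can the climb be counted? The minimum at the reactant end of the path is a starting point of its own, and from there comes a 19.9 kcal/mol barrier in electronic energy above the minimum at the reactant end of the path at ωB97M-V/def2-TZVP//B3LYP-D3(BJ)/def2-SVP in the gas phase.

How much hangs on the method? On the geometries optimised at B3LYP-D3(BJ)/def2-SVP, the saddle point's and those of the minima on both sides, the barrier in electronic energy above the reactant at its lowest located minimum in the gas phase comes to 15.3 kcal/mol at B3LYP-D3(BJ)/def2-SVP, 19.9 kcal/mol at M06-2X/6-311+G(d,p), 18.7 kcal/mol at PBE0-D3(BJ)/def2-SVP, 17.5 kcal/mol at PBE0-D3(BJ)/def2-TZVP and 19.9 kcal/mol at ωB97M-V/def2-TZVP. Three of these can be set against the level of the geometries. In electronic energy in the gas phase, the change from B3LYP-D3(BJ)/def2-SVP to M06-2X/6-311+G(d,p)//B3LYP-D3(BJ)/def2-SVP raises the barrier, counted from the reactant at its lowest located minimum, by 4.6 kcal/mol. Next, in electronic energy in the gas phase, the change from B3LYP-D3(BJ)/def2-SVP to PBE0-D3(BJ)/def2-SVP//B3LYP-D3(BJ)/def2-SVP raises the barrier, counted from the reactant at its lowest located minimum, by 3.4 kcal/mol. Then, in electronic energy in the gas phase, the change from B3LYP-D3(BJ)/def2-SVP to PBE0-D3(BJ)/def2-TZVP//B3LYP-D3(BJ)/def2-SVP raises the barrier, counted from the reactant at its lowest located minimum, by 2.2 kcal/mol.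

Where does the step lead? The path closes with a -50.4 kcal/mol reaction energy in electronic energy between the minima at the two ends of the path at ωB97M-V/def2-TZVP//B3LYP-D3(BJ)/def2-SVP in the gas phase. The calculation also holds a -55.7 kcal/mol reaction energy in electronic energy between the minima at the two ends of the path at B3LYP-D3(BJ)/def2-SVP in the gas phase. The last count comes to a -46.9 kcal/mol reaction energy in electronic energy between the separate, relaxed molecules of the two sides at ωB97M-V/def2-TZVP//B3LYP-D3(BJ)/def2-SVP in the gas phase. The blind forecast of -40.0 kcal/mol for the reaction energy in electronic energy between the separate, relaxed molecules of the two sides at ωB97M-V/def2-TZVP//B3LYP-D3(BJ)/def2-SVP in the gas phase was 6.9 kcal/mol too high.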